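How high is the barrier for this reaction, `C[SiH:2](C)[O:5]/[CH:9]=[CH:6]\[CH:8]=[N:1]\CC#N>>C[SiH:2](C)[N:1](CC#N)/[CH:8]=[CH:6]\[CH:9]=[O:5]`, and how far does that barrier differ from one surrounding to another?

Let us start with the bonds that have to be made and broken: N1-Si2 forms and O5-Si2 breaks. These are the only two bonds that appear or vanish, and both end at Si2, so the dimethylsilyl group changes its partner. Si2 keeps its two methyl groups and its hydrogen, so it has four neighbours on both sides of the arrow. Now walk along the chain between the two heteroatoms. Reading from O5, it runs through C9, C6 and C8 to N1, five atoms in all, and neither structure as drawn holds a ring. In the reactant, O5 and C9 share a single bond, C9 and C6 a double bond, C6 and C8 a single bond, and C8 and N1 a double bond. Take Si2 off O5, put it on N1, and the valences work out once the double bonds of the chain change places. So C9-O5 rises to a double bond, C6-C9 drops to a single bond, C8-C6 rises to a double bond and N1-C8 drops to a single bond. The reactant is an imine at the N1 end and a silyl enol ether at the O5 end; the product is an aldehyde at the O5 end and an enamine at the N1 end. N1 goes from two neighbours to three, O5 from two to one. The cyanomethyl group stays on N1, and no bond of its cyano group changes. Both structures are neutral, with no formal charge drawn on any atom. One saddle point joins the two structures, and your question is about its height.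

No structure was relaxed in a solvent: each number there rests on single points at the gas-phase geometries and is set against the gas phase; energies are electronic, at B3LYP-D3(BJ)/def2-SVP, the barrier counted from the minimum at the reactant end of the path; 0.5 kcal/mol or less counts as about the same.

For this silyl shift the calculation finds a barrier of 4.6 kcal/mol in the gas phase.

Acetonitrile lowers the barrier by 1.1 kcal/mol in the conductor-like model and lowers it by 1.1 kcal/mol in SMD.

Toluene lowers the barrier by 0.6 kcal/mol in the conductor-like model and lowers it by 0.3 kcal/mol in SMD: the second counts as about the same as in the gas phase.

Acetonitrile and toluene leave the barrier about where the other does, 0.5 kcal/mol apart, both in the conductor-like model.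

By charge is meant the IAO charge.

As drawn, the labelled atoms are N1, C8, C6, C9, O5 and Si2, and at them N1-Si2 forms, O5-Si2 breaks, C8-C6 rises to a double bond, C9-O5 rises to a double bond, N1-C8 drops to a single bond and C6-C9 drops to a single bond.

The labelled atoms bear about as much charge, whatever its sign, at the transition state as at the reactant end of the path.

Take 100 steps computed alike whose labelled atoms bear about as much charge, signs aside, at the transition state: acetonitrile in the conductor-like model lowers the barrier in 51 of them, leaves it about the same in 33 and raises it in 16; this step is among the 51 with the lower barrier; in SMD acetonitrile lowers this step's barrier.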